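Read the two partners as drawn. In `CC(=O)[C:1]#[N+:8][O-:5]` the carbon C1 carries an acetyl group on one side and is triply bonded to N8 on the other; N8 bears a formal positive charge and its neighbour O5 a formal negative one. In `CNC(=O)[CH:4]=[CH2:2]` the alkene runs from the unsubstituted methylene end C2 to C4, and C4 holds the N-methyl amide group.

Which atoms must meet? The product `CNC(=O)[C@@H:4]1[O:5][N:8]=[C:1](C(C)=O)[CH2:2]1` has C1 joined to C2 and O5 joined to C4. C1-C2 forms and O5-C4 forms, and these are the two new bonds of the step. C2-C4 drops to a single bond, while C1-N8, drawn triple in the reactant, is drawn double in the product. The amide group ends up on the carbon next to the ring oxygen, the acetyl group on the carbon of the carbon-nitrogen double bond.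

What does the saddle point look like? The reacting atoms C1, N8, O5, C4 and C2 form a ring of five atoms there. The saddle point and the minima on both sides were optimised at B3LYP-D3(BJ)/def2-SVP; the two other levels are single points on those structures.

How high is the barrier, and how does the number differ from one level to the next? A convention comes before any energy: what follows is electronic energy at B3LYP-D3(BJ)/def2-SVP in the gas phase wherever nothing else is named, with each barrier counted from the separated molecules.

For the barrier, with the saddle point and the minima on both sides kept as optimised at B3LYP-D3(BJ)/def2-SVP, the barrier in electronic energy above the separated molecules in the gas phase comes to 4.6 kcal/mol at B3LYP-D3(BJ)/def2-SVP, 7.1 kcal/mol at PBE0-D3(BJ)/def2-TZVP and 9.7 kcal/mol at ωB97M-V/def2-TZVP.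

What does the step give back once the ring is closed? The geometry's own level yields a reaction energy in electronic energy between the separate, relaxed molecules of the two sides at B3LYP-D3(BJ)/def2-SVP in the gas phase that comes to -49.7 kcal/mol. Next stands a reaction energy in electronic energy between the separate, relaxed molecules of the two sides at PBE0-D3(BJ)/def2-TZVP//B3LYP-D3(BJ)/def2-SVP in the gas phase that comes to -53.6 kcal/mol. The third level has a reaction energy in electronic energy between the separate, relaxed molecules of the two sides at ωB97M-V/def2-TZVP//B3LYP-D3(BJ)/def2-SVP in the gas phase that comes to -56.5 kcal/mol.

How large is each shift of the barrier against the geometry's own level? For the second level named, in electronic energy in the gas phase, the change from B3LYP-D3(BJ)/def2-SVP to PBE0-D3(BJ)/def2-TZVP//B3LYP-D3(BJ)/def2-SVP raises the barrier, counted from the separated molecules, by 2.5 kcal/mol. For the third, in electronic energy in the gas phase, the change from B3LYP-D3(BJ)/def2-SVP to ωB97M-V/def2-TZVP//B3LYP-D3(BJ)/def2-SVP raises the barrier, counted from the separated molecules, by 5.0 kcal/mol.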